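How high is the barrier for this ring? We turn to the drawing.

`c12ccc(cc2ccc(c1)-c1[n:6][c:1](sc1)[N:4]1[CH2:3][CH2:2][C:8]([CH2:7][CH2:5]1)([CH3:9])[NH2:10])F`

We see a fluoronaphthyl group on a thiazole, and the thiazole carbon C1 bonded to N4 of a saturated ring. We read that ring as C7-C5-N4-C3-C2-C8, and C8 carries the methyl C9 and the amine N10. The motion is a piperidine ring passing out of its chair. The chair is the one in which C9 on C8 is axial and N10 on C8 is equatorial. A chair with an axial group need not be the lower of the ring's two chairs. The ring starts as a chair and finishes as a twist-boat. The neural network potential OrbMol v2 provided both geometries and energies.

The forecaster took the moving ring as an ordinary saturated ring and began from the familiar climb out of a chair, over a half-chair-like barrier, into a shallow twist-boat intermediate. N4 was judged to be conjugated with the electron-poor thiazole carbon C1 and already flattened, which made it resemble part of a half-chair, and its shorter carbon-nitrogen bonds and missing axial hydrogen promised cheaper torsion, so the barrier was trimmed a little, though twisting seemed likely to cost some of that conjugation. The axial methyl C9 was seen pressing against axial hydrogens on the same face of the ring, a contact that the twist-boat relieves, so the chair start was thought somewhat destabilised and the end point brought down. The equatorial amine N10 seemed to lose little beyond some changed gauche contacts. A weak contact between the amine and the ring nitrogen in a boat-like form was allowed for, but it was judged minor, as the electron pair on N4 was shared with the thiazole. The distant fluoronaphthyl-thiazole group was treated as a spectator. On these grounds the forecaster settled on a barrier a little under the baseline and a twist-boat somewhat above the chair.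

We turn now to the calculation. Numbers mean gas-phase electronic energy, measured from the first minimum. The ring makes a climb of 5.7 kcal/mol to the saddle point. The barrier rests on a single initial conformer. The end lies 4.1 kcal/mol above the start, which leaves a return barrier of 1.6 kcal/mol. We follow the atoms around the ring nitrogen along the path. The sum of the three bond angles at N4 is about 350° in the chair, 359° in the transition structure and about 355° in the twist-boat. The departure from flat about N4-C1 is about 5° at the transition state. The potential stands in for ωB97M-V in def2-TZVPD. Our path stops at this minimum. The opposite chair lies beyond this step and was left out. We now set the forecast beside the calculation. The guess for the barrier, 9.5 kcal/mol, lay 3.8 kcal/mol too high. The guess for end minus start, 4.5 kcal/mol, was 0.4 kcal/mol too high.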